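Look at the reaction as drawn: `C[C:5]([CH:1]=[CH2:6])=[CH2:4].CO/[CH:3]=[CH:9]/C=O>>CO[C@H:3]1[CH2:4][C:5](C)=[CH:1][CH2:6][C@@H:9]1C=O`. What sits on the atoms that react? The partner with the formyl group carries that group on C9 and a methoxy group on C3. The diene carries a methyl group on C5, and you can see that C5 gains no new bond of its own. It stands next to C4, one of the atoms that gains a bond. Two bonds form, C4-C3 and C6-C9, and a ring of six atoms closes.

Now make one change. Put a methoxy group on C5 in place of the methyl group, which gives you the diene `C=CC(=C)OC`, and leave everything else as it is. What would you expect from the structures alone? The forecaster reasoned that a methyl group would donate weakly. A methoxy group should donate much more strongly through its oxygen lone pair. That donation should raise the diene's filled frontier orbital and narrow the gap to the other partner's orbital. The forecaster expected a small conformational price for the methoxy diene. The forecaster judged that the electronic advantage would outweigh it. The forecaster concluded that the methoxy member would have the lower barrier, and it guessed a figure for the gap.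

Here the level is ωB97M-V/def2-TZVP//B3LYP-D3(BJ)/def2-SVP in the gas phase, energies are told in electronic energy and a barrier is measured from the separated molecules, save where something else is named. The members are compared by their exo transition states, and the endo ones are left out. The blind forecast that the methoxy member would have the lower barrier holds: the barrier in electronic energy above the separated molecules at ωB97M-V/def2-TZVP//B3LYP-D3(BJ)/def2-SVP in the gas phase for the methoxy member, 23.3 kcal/mol, is lower than that for the methyl member, 24.6 kcal/mol. As for the size of the gap, the blind forecast of 2.0 kcal/mol for the gap by which the methoxy member would lie below the other, both barriers taken in electronic energy above the separated molecules at ωB97M-V/def2-TZVP//B3LYP-D3(BJ)/def2-SVP in the gas phase, came out 0.7 kcal/mol too large, which counts as a hit. For the change itself, the barrier in electronic energy above the separated molecules at ωB97M-V/def2-TZVP//B3LYP-D3(BJ)/def2-SVP in the gas phase of the methoxy member lies 1.3 kcal/mol below that of the methyl member.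

What happens at the transition state? Take C4-C3, the new bond at the atom next to the changed group. C4-C3 at the transition state of the methoxy member, 1.86 Å, is shorter than that bond at the transition state of the methyl member, 1.96 Å. How far has that bond come? Bond orders are Wiberg bond orders in the IAO basis, at B3LYP-D3(BJ)/def2-SVP. The share of its change in bond order that C4-C3 has made at the transition state of the methoxy member, 59%, is larger than that at the transition state of the methyl member, 52%.

Now turn to C6-C9, the new bond at the other end of the diene. C6-C9 at the transition state of the methoxy member, 2.78 Å, is longer than that bond at the transition state of the methyl member, 2.55 Å. The share of its change in bond order that C6-C9 has made at the transition state of the methyl member, 25%, is larger than that at the transition state of the methoxy member, 18%.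

What about each member on its own? C4-C3 is further along than C6-C9 at the transition state of the methyl member, and at the transition state of the methoxy member, C6-C9 is less advanced than C4-C3. The transition state is early in both members.

And where does the step end? The reaction energy in electronic energy between the separate, relaxed molecules of the two sides at ωB97M-V/def2-TZVP//B3LYP-D3(BJ)/def2-SVP in the gas phase for the methyl member, -38.4 kcal/mol, and that for the methoxy member, -38.0 kcal/mol, are about the same.

Does the C4-C3 distance at the transition state go along with the barrier in this pair?

In this pair the lower barrier in electronic energy above the separated molecules at ωB97M-V/def2-TZVP//B3LYP-D3(BJ)/def2-SVP in the gas phase goes with the shorter C4-C3 distance at the transition state.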